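How far along are the new bonds at the saddle point of this step, and how high does that saddle point stand?

The step as drawn: `CC[N+:9](=[CH2:5])[O-:1].COCC[C:4]#[CH:6]>>CC[N:9]1[CH2:5][CH:6]=[C:4](CCOC)[O:1]1`. As drawn, from left to right, this step is a 1,3-dipolar cycloaddition of a nitrone to an alkyne. Partner A is `[CH2:5]=[N+:9]([O-:1])CC`, which bears O1, C5 and N9, and partner B is `[CH:6]#[C:4]CCOC`, which bears C4 and C6.

Reading the structures: in partner A, N9 carries the ethyl group and a formal plus charge, has a double bond to C5, and is joined to O1, which carries a formal minus charge. In partner B, C6 carries a hydrogen and C4 carries the methoxyethyl chain. Two bonds form, C5-C6 and O1-C4, and the product is a five-membered ring of N9, C5, C6, C4 and O1. C5-N9 drops to a single bond. C6-C4, a triple bond in partner B, ends as a double bond in the ring, next to the chain on C4.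

Now the open questions. How long are the two new contacts at the saddle point? There the five reacting atoms form a ring, with C5-C6 at 2.16 Å and O1-C4 at 2.21 Å at the transition state. The same two bonds finish as C5-C6 measuring 1.51 Å at the product end of the path and O1-C4 measuring 1.37 Å.

How far has each one come? By bond order is meant the Wiberg bond order in the IAO basis, by charge the IAO charge, at B3LYP-D3(BJ)/def2-SVP. C5-C6 stands at 35% of its change in bond order at the transition state, and O1-C4 stands at 26% of its change in bond order. Of the old bonds, the saddle point keeps C5-N9 with a bond order of 1.40, C6-C4 with a bond order of 2.50 and N9-O1 with a bond order of 1.22. The path runs in one stage, and the transition state is early.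

Which partner hands electrons to which? The gap from the HOMO of partner B to the LUMO of partner A at B3LYP-D3(BJ)/def2-SVP, 6.4 eV, is smaller than the gap from the HOMO of partner A to the LUMO of partner B at B3LYP-D3(BJ)/def2-SVP, 7.0 eV. The net charges at the saddle point are a net charge of 0.01 e on partner A at the transition state and a net charge of -0.01 e on partner B at the transition state.

Now the energies. What follows is electronic energy at ωB97M-V/def2-TZVP on geometries from B3LYP-D3(BJ)/def2-SVP in the gas phase, with each barrier counted from the complex of the two partners, wherever nothing else is named. How high is the climb? The calculation gives a barrier of 18.6 kcal/mol above the complex of the two partners, in electronic energy at ωB97M-V/def2-TZVP//B3LYP-D3(BJ)/def2-SVP in the gas phase.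

What does bending each partner into shape cost, and what comes back from their contact? The 14.3 kcal/mol of electronic energy to distort partner A, the 10.8 kcal/mol of electronic energy to distort partner B and the electronic interaction energy of -16.2 kcal/mol between them add up to the barrier of 8.9 kcal/mol in electronic energy above the separated molecules at B3LYP-D3(BJ)/def2-SVP in the gas phase.

Where does the step end? For the finish, the computed path has a reaction energy that comes to -45.2 kcal/mol between the minima at the two ends of the path, in electronic energy at ωB97M-V/def2-TZVP//B3LYP-D3(BJ)/def2-SVP in the gas phase.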